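`C[N:5]=[N+:2]=[N-:1].COC(=O)[C:7](OC(C)=O)=[CH2:8]`

N5-C8 and N1-C7 are the two bonds to make in `C[N:5]=[N+:2]=[N-:1].COC(=O)[C:7](OC(C)=O)=[CH2:8]>>COC(=O)[C@@:7]1(OC(C)=O)[N:1]=[N:2][N:5](C)[CH2:8]1`. The step drawn here, read from left to right, is a 1,3-dipolar cycloaddition of an azide to an alkene.

What does each molecule bring? `C[N:5]=[N+:2]=[N-:1]` is methyl azide, a chain of three nitrogens running N5, N2, N1, with the methyl group on N5, a formal positive charge on N2 and a formal negative charge on N1. `[CH2:8]=[C:7](OC(C)=O)C(=O)OC` is an alkene whose double bond C8-C7 joins a methylene end, C8, to C7, and C7 bears an acetoxy group through oxygen and a methyl ester group through its carbonyl carbon.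

Which end meets which? N5, the methylated nitrogen, meets the methylene carbon C8, and N1, the bare end of the chain, meets the substituted carbon C7. In the same step C8-C7 drops to a single bond, and so does N2-N5.

What stands on the right of the drawing? `COC(=O)[C@:7]1(OC(C)=O)[CH2:8][N:5](C)[N:2]=[N:1]1` is a five-membered ring of three nitrogens and two carbons, free of formal charges, with a double bond between N1 and N2 and one configuration drawn at C7.

A barrier is counted from the separated molecules; the geometries are those optimised in the gas phase, and a solvent model enters by single-point energies on them; the level is B3LYP-D3(BJ)/def2-SVP throughout, and the kind of energy is electronic. In a conductor-like polarizable continuum model of acetonitrile this step's barrier is 12.3 kcal/mol; in the SMD (solvation model based on density) continuum model of acetonitrile it is 11.0 kcal/mol: a change of -1.3 kcal/mol.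

Among the steps counted for the class, 647 in all, this change of model moves the barrier by -1.4 kcal/mol in the median; -1.7 kcal/mol to -1.0 kcal/mol covers eight of ten steps; this step, itself counted, lies within that span. For a further step that belongs to this class, take 1.4 kcal/mol off the value in the conductor-like model of acetonitrile, and the result estimates that step's barrier in the SMD model of acetonitrile, in most cases within 0.4 kcal/mol, the span's greatest distance from the median; the margin speaks of the shift alone and leaves open whether either model is right. This step's barrier by the rule is 12.3 kcal/mol less 1.4 kcal/mol, which is 10.9 kcal/mol, while the SMD model of acetonitrile gives 11.0 kcal/mol, and that leaves 0.1 kcal/mol, inside the margin; the barrier in the conductor-like model of acetonitrile, left as it is, lies 1.3 kcal/mol from the value computed in the SMD model of acetonitrile.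

How often such an estimate holds was counted on some computed cases of the class; for further cases it may hold less often.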